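Start with the ring of atoms in which the bonds change, in this step: `COC(=O)[C:7]#[N+:6][N-:3]C.FC[C:2]#[CH:5]>>COC(=O)[c:7]1[n:6][n:3](C)[cH:5][c:2]1CF`. At the saddle point the reacting atoms C7, N6, N3, C5 and C2 form a ring of five atoms. Reading the left side: C7 carries the ester group and is triple-bonded to N6, N6 is bonded to N3, and N3 carries a methyl group. The formal negative charge stands on N3, the positive one on N6. The alkyne has a hydrogen on C5 and the fluoromethyl group on C2. Two bonds form, C7-C2 and N3-C5. The right side is a ring of five atoms, with the ester group on C7, the methyl group on N3, the fluoromethyl group on C2 and a hydrogen on C5. The step drawn here, read from left to right, is a 1,3-dipolar cycloaddition of a nitrile imine to an alkyne.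

Note to self on the structures: the saddle point and the minima on both sides were optimised at B3LYP-D3(BJ)/def2-SVP, and every other level here is a single point on those geometries. Open questions: how high is the barrier at each level, how far apart are the numbers, and what does each level give for the reaction energy?

Unless something else is named, an energy here is an electronic energy at B3LYP-D3(BJ)/def2-SVP in the gas phase and a barrier is counted from the separated molecules. Start at the geometry's own level, which has a barrier of 2.0 kcal/mol at B3LYP-D3(BJ)/def2-SVP in the gas phase, in electronic energy, above the separated molecules. Across the step it has a reaction energy of -117.8 kcal/mol at B3LYP-D3(BJ)/def2-SVP in the gas phase, in electronic energy, between the separate, relaxed molecules of the two sides.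

Now keep the basis set and swap the functional. The saddle point comes out with a barrier of 2.0 kcal/mol at PBE0-D3(BJ)/def2-SVP//B3LYP-D3(BJ)/def2-SVP in the gas phase, in electronic energy, above the separated molecules. For the step as a whole, the calculation has a reaction energy of -128.9 kcal/mol at PBE0-D3(BJ)/def2-SVP//B3LYP-D3(BJ)/def2-SVP in the gas phase, in electronic energy, between the separate, relaxed molecules of the two sides. From B3LYP-D3(BJ)/def2-SVP to PBE0-D3(BJ)/def2-SVP//B3LYP-D3(BJ)/def2-SVP the barrier, counted from the separated molecules, moves by 0.0 kcal/mol: the two values count as about the same; both barriers are in electronic energy in the gas phase.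

Next functional, basis set still unchanged. This time the saddle point stands at a barrier of 5.0 kcal/mol at ωB97X-D/def2-SVP//B3LYP-D3(BJ)/def2-SVP in the gas phase, in electronic energy, above the separated molecules. The two sides of the step are separated by a reaction energy of -127.0 kcal/mol at ωB97X-D/def2-SVP//B3LYP-D3(BJ)/def2-SVP in the gas phase, in electronic energy, between the separate, relaxed molecules of the two sides. With B3LYP-D3(BJ)/def2-SVP as the reference, ωB97X-D/def2-SVP//B3LYP-D3(BJ)/def2-SVP gives a barrier, counted from the separated molecules, that is 3.0 kcal/mol higher, in electronic energy in the gas phase.

Now hold that functional and walk through the basis sets. The first swap brings a barrier of 8.1 kcal/mol at ωB97X-D/def2-TZVP//B3LYP-D3(BJ)/def2-SVP in the gas phase, in electronic energy, above the separated molecules. Its counterpart for the step is a reaction energy of -117.4 kcal/mol at ωB97X-D/def2-TZVP//B3LYP-D3(BJ)/def2-SVP in the gas phase, in electronic energy, between the separate, relaxed molecules of the two sides. With B3LYP-D3(BJ)/def2-SVP as the reference, ωB97X-D/def2-TZVP//B3LYP-D3(BJ)/def2-SVP gives a barrier, counted from the separated molecules, that is 6.1 kcal/mol higher, in electronic energy in the gas phase.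

Another basis set, same functional. Here the computed saddle point has a barrier of 6.3 kcal/mol at ωB97X-D/6-311+G(d,p)//B3LYP-D3(BJ)/def2-SVP in the gas phase, in electronic energy, above the separated molecules. For the two sides there is a reaction energy of -119.1 kcal/mol at ωB97X-D/6-311+G(d,p)//B3LYP-D3(BJ)/def2-SVP in the gas phase, in electronic energy, between the separate, relaxed molecules of the two sides. With B3LYP-D3(BJ)/def2-SVP as the reference, ωB97X-D/6-311+G(d,p)//B3LYP-D3(BJ)/def2-SVP gives a barrier, counted from the separated molecules, that is 4.3 kcal/mol higher, in electronic energy in the gas phase.

Keeping this basis set, swap the functional once again. That entry has a barrier of 6.0 kcal/mol at M06-2X/6-311+G(d,p)//B3LYP-D3(BJ)/def2-SVP in the gas phase, in electronic energy, above the separated molecules. Beside it goes a reaction energy of -118.2 kcal/mol at M06-2X/6-311+G(d,p)//B3LYP-D3(BJ)/def2-SVP in the gas phase, in electronic energy, between the separate, relaxed molecules of the two sides. With B3LYP-D3(BJ)/def2-SVP as the reference, M06-2X/6-311+G(d,p)//B3LYP-D3(BJ)/def2-SVP gives a barrier, counted from the separated molecules, that is 4.0 kcal/mol higher, in electronic energy in the gas phase.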